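`CS[C:10]1=[C:2](C)[C@H:1]2[C:6](=O)[O:4][C@@H:5]1[CH:3]=[CH:7]2`

Reading the drawing: C10 carries the methylthio group, C2 carries the methyl group, and C10 and C2 share a double bond. Each of them stands next to a bridgehead carbon, C10 next to C5 and C2 next to C1. C1 holds the carbonyl carbon C6 and C5 holds the ring oxygen O4, so C6 and O4 make an ester bridge across the six-membered carbon ring. C3 and C7 share the other ring double bond.

The step as drawn: `CS[C:10]1=[C:2](C)[C@H:1]2[C:6](=O)[O:4][C@@H:5]1[CH:3]=[CH:7]2>>O=[C:6]=[O:4].CS[c:10]1[cH:5][cH:3][cH:7][cH:1][c:2]1C`. Two bonds break, C1-C6 and C5-O4. The bridge leaves as carbon dioxide, and the carbon ring ends up aromatic, with the methylthio group still on C10 and the methyl group still on C2.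

As drawn, from left to right, this step is a retro-Diels-Alder loss of carbon dioxide from the bicyclic adduct of a 2-pyrone and an alkyne.

The forecaster reasoned that the carbon ring would already gain some stabilisation as the bridge bonds stretched. It expected the barrier to stay under that of a comparable loss giving a simple diene. It also expected a real cost from two sigma bonds lengthening at once and from C6 rehybridising. The forecaster expected a strongly exothermic step overall, since forming the aromatic ring and releasing carbon dioxide should pull the same way.

Now the height of the barrier. Barriers are counted from the reactant at its lowest located minimum; unless something else is named they are given in electronic energy, in the gas phase, at ωB97M-V/def2-TZVP//B3LYP-D3(BJ)/def2-SVP. The saddle point gives a barrier of 20.4 kcal/mol in electronic energy above the reactant at its lowest located minimum at ωB97M-V/def2-TZVP//B3LYP-D3(BJ)/def2-SVP in the gas phase. The blind forecast of 26.0 kcal/mol for the barrier in electronic energy above the reactant at its lowest located minimum at ωB97M-V/def2-TZVP//B3LYP-D3(BJ)/def2-SVP in the gas phase lies 5.6 kcal/mol over the calculated value.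

Next, the kinds of energy. The first correction brings a barrier of 18.5 kcal/mol in electronic energy with zero-point energy above the reactant at its lowest located minimum at ωB97M-V/def2-TZVP//B3LYP-D3(BJ)/def2-SVP in the gas phase. Enthalpy comes next, with a barrier of 18.7 kcal/mol in enthalpy above the reactant at its lowest located minimum at ωB97M-V/def2-TZVP//B3LYP-D3(BJ)/def2-SVP in the gas phase.

The free energy of activation is the free-energy difference between the saddle point and the reactant, the quantity that enters a rate expression. For this step the calculation has a barrier of 18.2 kcal/mol in free energy (harmonic, 1 atm) above the reactant at its lowest located minimum at ωB97M-V/def2-TZVP//B3LYP-D3(BJ)/def2-SVP in the gas phase. Treating the low modes apart and changing the standard state gives a barrier of 18.3 kcal/mol in free energy (low modes after Grimme, 1 M) above the reactant at its lowest located minimum at ωB97M-V/def2-TZVP//B3LYP-D3(BJ)/def2-SVP in the gas phase.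

Now the same geometries under other levels: keeping the structures of the saddle point and of the minima on both sides as B3LYP-D3(BJ)/def2-SVP gave them, the barrier in electronic energy above the reactant at its lowest located minimum in the gas phase is 15.7 kcal/mol at B3LYP-D3(BJ)/def2-SVP, 15.1 kcal/mol at B3LYP-D3(BJ)/6-31G(d), 22.1 kcal/mol at M06-2X/6-31G(d), 19.4 kcal/mol at ωB97X-D/def2-TZVP and 20.4 kcal/mol at ωB97M-V/def2-TZVP.

Solvent comes last. Going from the gas phase to a conductor-like polarizable continuum model of acetonitrile at B3LYP-D3(BJ)/def2-SVP, in electronic energy, lowers the barrier, counted from the reactant at its lowest located minimum, by 1.6 kcal/mol. For the other medium, going from the gas phase to a conductor-like polarizable continuum model of toluene at B3LYP-D3(BJ)/def2-SVP, in electronic energy, moves the barrier, counted from the reactant at its lowest located minimum, by 0.8 kcal/mol, which counts as about the same.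

Where the step leads: the path ends with a -47.0 kcal/mol reaction energy in electronic energy between the minima at the two ends of the path at ωB97M-V/def2-TZVP//B3LYP-D3(BJ)/def2-SVP in the gas phase. The blind forecast of -55.0 kcal/mol for the reaction energy in electronic energy between the separate, relaxed molecules of the two sides at ωB97M-V/def2-TZVP//B3LYP-D3(BJ)/def2-SVP in the gas phase lies 13.6 kcal/mol under the calculated value.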